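`C[C:5]1(C)[CH:9]=[C:3](C(=O)C(F)(F)F)[CH:4]=[CH:6][S:8]1>>C[C:5](C)=[CH:9]/[C:3](C(=O)C(F)(F)F)=[CH:4]\[CH:6]=[S:8]`

`C[C:5]1(C)[CH:9]=[C:3](c2cc(F)cc(F)c2)[CH:4]=[CH:6][S:8]1>>C[C:5](C)=[CH:9]/[C:3](c1cc(F)cc(F)c1)=[CH:4]\[CH:6]=[S:8]`

As drawn, from left to right, either reaction is a six-electron ring opening of a 2H-thiopyran, in which the bond from sulfur to the saturated ring carbon breaks, to an open-chain thiocarbonyl compound with a cis middle double bond.

The trifluoroacetyl member and the 3,5-difluorophenyl member differ in one group, the one on C3, and the rest of the two structures is identical. Each starting material is a six-membered ring of one sulfur and five carbons. S8 is bonded to C6 and to C5, and C5 is the saturated ring carbon, carrying two methyl groups. Going round from C5, the ring runs to C9, double-bonded to C3, then to C4, double-bonded to C6, and back to S8.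

In both reactions one bond breaks, S8-C5, and the ring opens there. The other ring bonds stay in place and change as drawn: C5-C9 rises to a double bond, C9-C3 drops to a single bond, C3-C4 rises to a double bond, C4-C6 drops to a single bond, and S8-C6 rises to a double bond.

In the trifluoroacetyl member, C3 carries a ketone carbonyl whose carbon holds a trifluoromethyl group. In the 3,5-difluorophenyl member, C3 carries a benzene ring with a fluorine on each of the two positions meta to the point of attachment. C3 stands across the ring from S8, next to C9 and C4, two atoms whose bonds to it change order. The bond from C3 to the group is drawn single on both sides.

Each product is an open chain. One end is C5, with its two methyl groups, double-bonded to C9; the other end is the thiocarbonyl unit of C6 and S8; and the group stays on C3, in the middle of the chain.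

The barriers are given at B3LYP-D3(BJ)/def2-SVP, in the gas phase, all of them; each structure is optimised at B3LYP-D3(BJ)/def2-SVP, and the harmonic frequencies are computed on it at the same level; the two barriers have the same kind of zero: the reactant at its lowest located minimum; which barrier is the lower is said only for gaps over 1.0 kcal/mol; the free energies are for 298.15 K, each molecule taken as an ideal gas at 1 atm.

In electronic energy, the trifluoroacetyl member has a barrier of 24.5 kcal/mol and the 3,5-difluorophenyl member one of 21.6 kcal/mol: the two lie 2.9 kcal/mol apart, and the 3,5-difluorophenyl member has the lower barrier.

For the trifluoroacetyl member the barrier in free energy is 22.9 kcal/mol, for the 3,5-difluorophenyl member it is 20.1 kcal/mol, a gap of 2.8 kcal/mol with the 3,5-difluorophenyl member as the lower.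

The trifluoroacetyl member's barrier moves by -1.6 kcal/mol from electronic energy to free energy, the 3,5-difluorophenyl member's by -1.5 kcal/mol; taken as the 3,5-difluorophenyl member's barrier less the trifluoroacetyl member's, the gap is -2.9 kcal/mol in electronic energy and -2.8 kcal/mol in free energy, a move of 0.1 kcal/mol.

Among 263 counted pairs that 242 reactions of the class form, 1.6 kcal/mol is the median size of a barrier's move and 0.2 kcal/mol that of a gap's; eight of ten gaps move by 0.7 kcal/mol or less; the order that is called in electronic energy, in 160 pairs, stands in free energy in 150, is turned round in none and is too close to call in 10; this pair is one of those counted.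

Turning to a further pair of the class, take the gap in electronic energy as the estimate of the gap in free energy, usually to within 0.7 kcal/mol; a single barrier is another matter: its median move, 1.6 kcal/mol, is at least twice the gap's, 0.2 kcal/mol; the 0.7 kcal/mol comes from the spread of the gaps' moves and says nothing of the error of the harmonic treatment.

The gap of this pair moves by 0.1 kcal/mol, which lies within the 0.7 kcal/mol that covers eight cases of ten; and the order stands: the lower barrier is the 3,5-difluorophenyl member's in electronic energy and in free energy.

How often such an estimate holds was counted on some computed cases of the class; for further cases it may hold less often.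

The electronic barriers are better taken from ωB97M-V/def2-TZVP, which on the same geometries gives 33.4 kcal/mol for the trifluoroacetyl member and 30.2 kcal/mol for the 3,5-difluorophenyl member.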